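Start with the labels in `[N-:4]=[N+:2]=[O:8].CCOC(=O)/[CH:5]=[CH:6]/C>>CCOC(=O)[C@H:5]1[O:8][N:2]=[N:4][C@@H:6]1C`. C5 carries the ester group, C6 carries a methyl group, and C5-C6 is the double bond between them. Each of the two carbons also keeps one hydrogen. In the other molecule N2 sits in the middle, with N4 on one end and O8 on the other.

As drawn, from left to right, this step is a 1,3-dipolar cycloaddition of nitrous oxide to an alkene.

Reading the product: O8-C5 and N4-C6 are the new bonds, and a five-membered ring closes through C5, O8, N2, N4 and C6. C5-C6 drops to a single bond, and O8-N2 drops to a single bond too.

The forecaster reasoned that nitrous oxide would be a reluctant dipole. Its frontier orbitals should lie far from those of a simple alkene. Bending the linear molecule to bring both ends into reach should cost a lot of distortion energy. The ester would help somewhat and the methyl on C6 would add a little resistance. The forecaster expected the distortion of the dipole to dominate the climb.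

For the energy of the whole step, the forecaster reasoned that two pi bonds would be traded for two sigma bonds. It reasoned that the weakly bonded ring would keep the energy release in check. Lost conjugation of the ester with the former double bond should trim it further. The forecaster concluded that the step would run downhill.

How high does the step go? Here energies are given in electronic energy at ωB97M-V/def2-TZVP//B3LYP-D3(BJ)/def2-SVP in the gas phase, unless something else is named, and a barrier is counted from the separated molecules. The calculation gives a 29.9 kcal/mol barrier in electronic energy above the separated molecules at ωB97M-V/def2-TZVP//B3LYP-D3(BJ)/def2-SVP in the gas phase. The blind forecast of 29.0 kcal/mol for the barrier in electronic energy above the separated molecules at ωB97M-V/def2-TZVP//B3LYP-D3(BJ)/def2-SVP in the gas phase was 0.9 kcal/mol too low, which counts as a hit.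

Now the other kinds of energy. Zero-point energy is the vibrational energy a molecule keeps even in its lowest state. With that term included, the step shows a 30.9 kcal/mol barrier in electronic energy with zero-point energy above the separated molecules at ωB97M-V/def2-TZVP//B3LYP-D3(BJ)/def2-SVP in the gas phase. Going from electronic energy to enthalpy at B3LYP-D3(BJ)/def2-SVP in the gas phase moves the barrier, counted from the separated molecules, by 0.2 kcal/mol, which counts as about the same.

Free energy is the next stop, with a 41.8 kcal/mol barrier in free energy (harmonic, 1 atm) above the separated molecules at ωB97M-V/def2-TZVP//B3LYP-D3(BJ)/def2-SVP in the gas phase. Going from electronic energy to free energy (harmonic, 1 atm) at B3LYP-D3(BJ)/def2-SVP in the gas phase raises the barrier, counted from the separated molecules, by 11.9 kcal/mol. Next come the low modes, with a 42.2 kcal/mol barrier in free energy (low modes after Grimme, 1 atm) above the separated molecules at ωB97M-V/def2-TZVP//B3LYP-D3(BJ)/def2-SVP in the gas phase. The standard state is the last thing to change, and it brings a 39.9 kcal/mol barrier in free energy (harmonic, 1 M) above the separated molecules at ωB97M-V/def2-TZVP//B3LYP-D3(BJ)/def2-SVP in the gas phase. Its counterpart for the low modes is a 40.3 kcal/mol barrier in free energy (low modes after Grimme, 1 M) above the separated molecules at ωB97M-V/def2-TZVP//B3LYP-D3(BJ)/def2-SVP in the gas phase.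

Now where the step leads. The path ends with a reaction energy in electronic energy between the minima at the two ends of the path at B3LYP-D3(BJ)/def2-SVP in the gas phase that comes to 2.7 kcal/mol. It also carries a reaction energy in electronic energy between the minima at the two ends of the path at ωB97M-V/def2-TZVP//B3LYP-D3(BJ)/def2-SVP in the gas phase that comes to -4.0 kcal/mol. The step then shows a reaction energy in electronic energy between the separate, relaxed molecules of the two sides at ωB97M-V/def2-TZVP//B3LYP-D3(BJ)/def2-SVP in the gas phase that comes to -7.7 kcal/mol. The blind forecast of -16.0 kcal/mol for the reaction energy in electronic energy between the separate, relaxed molecules of the two sides at ωB97M-V/def2-TZVP//B3LYP-D3(BJ)/def2-SVP in the gas phase was 8.3 kcal/mol too low.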